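The forecaster thought of a group transfer on first seeing `[H]/[N:9]=[CH:7]\O` beside `C[CH2:3][CH:5]1N[CH:8]1C`. I lay the atoms out for myself. The product is `C/[CH:3]=[CH:5]\N[CH:8](C)[CH:7]([NH2:9])O`, one molecule. C7-C8 forms. N9-H3 forms. C8-C5 breaks. C3-H3 breaks. C8 and C5 are the two carbons of the three-membered ring of the amine reactant. C3 belongs to the ethyl group on C5.

Now the forecast. The forecaster pictured C7 attacking C8 while the ring carbon-carbon bond gave way. It reasoned that the released electron pair would go into a double bond from C5 to C3. It reasoned that C3 would hand H3 to N9. The forecaster argued that the ring carbon-carbon bond should be costly to cut. It mistakenly thought the ring nitrogen would give little help to a cation growing at C8, when in fact an adjacent nitrogen lone pair strongly stabilises such a cation. The forecaster judged H3 to be an ordinary alkyl hydrogen, so it expected the transfer to be unassisted. It expected the methyl group on C8 to help somewhat. It expected no great driving force from the product. With four bonds reorganising and charge separating, the forecaster expected a costly barrier. On geometry, it expected C7-C8 to be partly made and somewhat long. It expected C8-C5 to be stretched beyond a single bond. The forecaster concluded that the transition state should be central.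

The saddle point and the energies are the RGD1 data set's: electronic energies at B3LYP-D3/TZVP in the gas phase, each side as the set optimised it, each molecule on its own. The set assigned the saddle point to this reaction with a trained classifier and reports no path followed from it at a DFT level. Bond orders (Wiberg, IAO basis) and IAO charges are ours, at B3LYP-D3(BJ)/def2-SVP on the set's geometries.

I take the geometry before anything else. The reacting atoms form a ring of six atoms at the saddle point. I ask about the new carbon-carbon contact. The optimised structure has a C7-C8 distance of 2.34 Å at the transition state. On that distance: the forecast of 2.15 Å for C7-C8 came out 0.19 Å too short. Next comes the ring bond. The saddle point shows a C8-C5 distance of 1.88 Å. The forecast of 2.05 Å for C8-C5 came out 0.17 Å too long.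

Then the hydrogen. I find an N9-H3 distance of 1.19 Å and a C3-H3 distance of 1.50 Å.

Lengths are one measure. Bond orders are the other. How far has each bond come? For the two carbon-carbon bonds: C7-C8 has made 36% of its change in bond order, and C8-C5 has made 50% of its change in bond order. For the two bonds to H3: N9-H3 has made 64% of its change in bond order, and C3-H3 has made 67% of its change in bond order. I note two comparisons: at the transition state, N9-H3 is further along than C7-C8, and at the transition state, C3-H3 is further along than C8-C5. The two bonds that only change order stand beside these, with C5-C3 with a bond order of 1.35 at the transition state and C7-N9 with a bond order of 1.35. Over the whole set, the four forming and breaking bonds have made 54% of their change in bond order on average. As to where the saddle point sits between the two sides, the blind forecast that the transition state would be central holds: the transition state is central.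

Now the energies. I take the two sides of the step. The calculation gives a reaction energy that comes to -25.4 kcal/mol. At this level, the step runs further downhill from the separate reactants than the forecast of no great driving force suggested. The way back has an 89.6 kcal/mol reverse barrier above the product. The forward climb remains. It comes out as a barrier above the separate reactants that comes to 64.2 kcal/mol. On the height: the blind forecast of 52.0 kcal/mol for the barrier came out 12.2 kcal/mol too low.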